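In `C/C(Br)=[C:9]1/[CH2:6][C:3](=O)[O:8]1>>CC(Br)=[C:9]=[O:8].O=[C:3]=[CH2:6]`, the methylene carbon C6 stands between the carbonyl carbon C3 and the ring carbon C9, and the exocyclic carbon double-bonded to C9 bears a bromine atom and a methyl group. The step drawn here, read from left to right, is a [2+2] cycloreversion of a 4-alkylidene beta-lactone to two ketenes. The reactant `C/C(Br)=[C:9]1/[CH2:6][C:3](=O)[O:8]1` has a ring of four members, one of them an oxygen. That oxygen, O8, links C3 to C9. Two bonds break, C6-C9 and C3-O8. No bond forms between atoms that stand apart in the reactant. C6-C3 rises to a double bond, and O8-C9 rises to a double bond. The product `O=[C:3]=[CH2:6]` is the unsubstituted ketene, with C6 as its methylene end and C3 as its central carbon. The product `CC(Br)=[C:9]=[O:8]` is the ketene with C9 as its central carbon and O8 as its oxygen, and its terminal carbon, the exocyclic carbon of the reactant, carries the bromine atom and the methyl group. In this class one molecule becomes two; for both reaction energies the reactant side's energy is taken off the product side's: a difference between the separate, relaxed molecules of the two sides; energies, geometries and harmonic frequencies alike come from B3LYP-D3(BJ)/def2-SVP, gas phase. This step's reaction energy is 33.7 kcal/mol in electronic energy and 28.9 kcal/mol with zero-point energy: a correction of -4.8 kcal/mol. Zero-point energy is what vibrations hold even at absolute zero; where one molecule splits, some of its vibrations turn into translation and rotation of the two parts, which takes from the product side's zero-point energy. Across all classes, over 8,144 computed steps in which one molecule becomes two (none larger than 24 non-hydrogen atoms), the correction has a median of -3.8 kcal/mol, and four in five lie between -5.0 kcal/mol and -2.4 kcal/mol; for a step whose class is not counted, that gives: electronic reaction energy less 3.8 kcal/mol, margin 1.4 kcal/mol. The 54 steps counted for this class have their median correction at -4.9 kcal/mol, and four in five of the corrections lie between -5.3 kcal/mol and -4.5 kcal/mol; this step lies inside that range. The reaction energy with zero-point energy of a further step of this class is estimated by its electronic reaction energy less 4.9 kcal/mol, the margin being 0.4 kcal/mol (how far that range reaches from its median); what the margin covers is the correction's spread, not the error of a reaction energy. The coarser rule, worked on this step, gives 29.9 kcal/mol where the calculation has 28.9 kcal/mol: 1.0 kcal/mol apart, inside the coarser rule's margin of 1.4 kcal/mol. The class's rule on this step: 33.7 kcal/mol less 4.9 kcal/mol gives 28.8 kcal/mol, 0.1 kcal/mol from the computed 28.9 kcal/mol, inside the class's margin of 0.4 kcal/mol; on this step the class's rule is the closer of the two.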